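Student: If a paper quotes one barrier for this ring closure, what does that number look like at other levels of theory?

Tutor: Let us start with the bonds, taken from the labelled reaction `C1CC1/[C:6](=[CH:2]/[CH:5]=[CH2:8])[CH:3]=[CH2:9]>>C1CC1[C:6]1=[CH:3][CH2:9][CH2:8][CH:5]=[CH:2]1`. One new bond is made: C8-C9 forms between the two methylene ends of the open chain. No sigma bond of the chain is given up in exchange; the three double bonds pay for it. C8-C5 drops to a single bond, C2-C6 drops to a single bond, and C3-C9 drops to a single bond. The two single bonds that lie between them take over: C5-C2 rises to a double bond and C6-C3 rises to a double bond. The cyclopropyl group stands on C6 and its own ring bonds are the same on both sides of the arrow. The reactant `C=C/C=C(\C=C)C1CC1` is an open chain carrying that group, and the product `C1=CC(C2CC2)=CCC1` holds a six-membered ring as drawn, with two double bonds in it.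

Now the questions. How high is the saddle point above the reactant? What does the ring closure give back once it is over? And how does each answer read when the energy is evaluated at two other levels on structures that were optimised only once? Before any energy, a word on conventions: what follows is electronic energy at B3LYP-D3(BJ)/def2-SVP in the gas phase wherever nothing else is named, with each barrier counted from the reactant at its lowest located minimum.

For the climb to the saddle point, the geometry's own level yields a 28.0 kcal/mol barrier in electronic energy above the reactant at its lowest located minimum at B3LYP-D3(BJ)/def2-SVP in the gas phase. Across the whole step the same level has a reaction energy in electronic energy between the separate, relaxed molecules of the two sides at B3LYP-D3(BJ)/def2-SVP in the gas phase that comes to -17.2 kcal/mol.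

Now come the two single-point levels. With one of them, the calculation finds a 30.5 kcal/mol barrier in electronic energy above the reactant at its lowest located minimum at ωB97M-V/def2-TZVP//B3LYP-D3(BJ)/def2-SVP in the gas phase. As for the shift, set against B3LYP-D3(BJ)/def2-SVP, ωB97M-V/def2-TZVP//B3LYP-D3(BJ)/def2-SVP raises the barrier, counted from the reactant at its lowest located minimum, by 2.5 kcal/mol, both in electronic energy in the gas phase. For the step as a whole this level has a reaction energy in electronic energy between the separate, relaxed molecules of the two sides at ωB97M-V/def2-TZVP//B3LYP-D3(BJ)/def2-SVP in the gas phase that comes to -19.7 kcal/mol.

The remaining level returns a 30.7 kcal/mol barrier in electronic energy above the reactant at its lowest located minimum at ωB97X-D/def2-TZVP//B3LYP-D3(BJ)/def2-SVP in the gas phase. Here, set against B3LYP-D3(BJ)/def2-SVP, ωB97X-D/def2-TZVP//B3LYP-D3(BJ)/def2-SVP raises the barrier, counted from the reactant at its lowest located minimum, by 2.7 kcal/mol, both in electronic energy in the gas phase. Its value for the whole step is a reaction energy in electronic energy between the separate, relaxed molecules of the two sides at ωB97X-D/def2-TZVP//B3LYP-D3(BJ)/def2-SVP in the gas phase that comes to -19.4 kcal/mol.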